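`[H]/N=[C:9]1\[C:11](=O)[NH:6][CH2:5]1>>[NH:6]=[CH2:5].N=[C:9]=[C:11]=O` is where I start, and I go through its named atoms one by one. C5 is a methylene carbon. It carries two hydrogens and is bonded to N6 and to C9. N6 is a ring nitrogen with one hydrogen. It is bonded to C5 on one side and to C11 on the other. C11 is a carbonyl carbon, with a double bond to an oxygen outside the ring. N6 and C11 make up an amide. C9 is the remaining ring carbon. It has a double bond to a nitrogen outside the ring, and that nitrogen carries one hydrogen. I count the ring: four members, three carbons and one nitrogen. Two double bonds lead out of it, one to oxygen and one to nitrogen, on neighbouring carbons.

Now the changes. C5-C9 breaks. N6-C11 breaks. These two bonds lie opposite each other in the ring, and cutting both leaves two fragments. The two ring bonds that stay are the ones inside the fragments. C5-N6 rises to a double bond. C11-C9 rises to a double bond. One fragment is `[NH:6]=[CH2:5]`: a methylene carbon doubly bonded to a nitrogen that keeps its hydrogen. The other is `N=[C:9]=[C:11]=O`: nitrogen, C9, C11 and oxygen in a row, with three double bonds one next to the other. Nothing forms here; two bonds break. Every hydrogen sits on the same atom at the end as at the start. I count the bonds to hydrogen in the reactant: two on C5, one on N6, one on the outer nitrogen. Four.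

`N[C:2](=O)[C:12](N[OH:8])=[O:7]>>N[CH:2]=O.N([O-:8])[C:12]#[O+:7]` is the second reaction, and again I take the labels in turn. C2 is a carbonyl carbon. It bears an amino group and a doubly bonded oxygen. That is a primary amide. C12 is the carbonyl carbon next to it, joined directly to C2. O7 is the oxygen doubly bonded to C12. C12 also bears a nitrogen with one hydrogen, and that nitrogen carries O8. O8 is a hydroxyl oxygen, and H8 is its hydrogen. The molecule is an open chain: two amide carbonyls joined carbon to carbon, one end a plain amino group, the other end an amide nitrogen with a hydroxyl group on it. No ring is drawn.

The changes. O8-H8 breaks. C12-C2 breaks. C2-H8 forms. H8 leaves oxygen and ends on carbon, and the carbon it ends on is the one that gives up its bond to C12. One fragment is `N[CH:2]=O`: the amide keeps its nitrogen and its oxygen, and H8 stands where C12 stood. The other is `N([O-:8])[C:12]#[O+:7]`. Here O7 is drawn with a triple bond to C12 and a positive formal charge, and O8 is drawn with a negative formal charge and no hydrogen. The nitrogen between C12 and O8 keeps its hydrogen. I count the bonds to hydrogen in the reactant: two on the amino nitrogen, one on the other nitrogen, one on O8. Four again.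

Now side by side. Both reactants hold an amide. Both are single molecules, and both end in two fragments. In both I count two bonds that break. Both have four bonds to hydrogen at the start. Then the differences. The first reactant is a ring, the second a chain. The first reaction makes no new bond, the second makes one. The first reaction's products are drawn free of formal charges, while the second draws one product with a plus and a minus. The first reactant has two nitrogens and one oxygen, the second two nitrogens and three oxygens. In the first reaction the cut runs through the amide itself, between its nitrogen and its carbonyl carbon. In the second the cut runs between the two carbonyl carbons, and each amide nitrogen stays on its carbon.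

With the hydrogens in view, in the second reaction a hydrogen is among the atoms whose bonds form or break, in the first reaction none is; both start from one molecule and end as more than one.

Each barrier is counted from the minimum at the reactant end of the path; all stand at ωB97M-V/def2-TZVP on geometries from B3LYP-D3(BJ)/def2-SVP in the gas phase. Zero-point and thermal terms come from a frequency calculation at B3LYP-D3(BJ)/def2-SVP, at 298.15 K. From electronic energy to free energy, the first reaction's barrier in kcal/mol reads 78.3 (electronic energy), 74.1 (zero-point energy added), 74.9 (enthalpy), 73.2 (free energy, harmonic, 1 atm), 73.3 (free energy, low modes after Grimme, 1 M). The barrier of the second reaction, kind by kind, in kcal/mol: 79.1 (electronic energy), 73.8 (with zero-point energy), 74.2 (enthalpy), 72.9 (free energy, harmonic, 1 atm), 73.0 (free energy, low modes after Grimme, 1 M). Moving the standard state from 1 atm to 1 M leaves both free-energy barriers as they are: in each reaction one species goes in and one saddle point comes out. What is left of the last step once the standard state is set aside, about +0.1 in the first reaction and about +0.2 kcal/mol in the second, is the low modes' treatment after Grimme.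

Ring cleavage and hydrogen shift set next to each other: in electronic energy and in free energy (low modes after Grimme, 1 M) alike the two barriers lie within 1.0 kcal/mol of each other. The chain moves a hydrogen, the ring keeps all four of its own where they are, and zero-point energy shifts the second reaction's barrier by -5.3 and the first reaction's by -4.2 kcal/mol; 1.1 kcal/mol lies between the two steps, and the lower one is the second reaction's. Counting bonds to hydrogen off the drawings gave me four and four, and above 2,500 cm-1 the first reaction has four modes in the reactant and four at the saddle point, the second four and three; in both the first count equals the number of bonds to hydrogen atoms; in the second reaction one bond to hydrogen breaks, O8-H8, and one such mode is missing at the saddle point; in the first reaction none breaks and none is missing. The calculation sorts hydrogen stretches from the rest: of the two zero-point steps the modes above 2,500 cm-1 give -0.1 in the first reaction and -5.2 kcal/mol in the second, 5.1 kcal/mol apart, the lower in the second reaction; all other modes together give -4.1 in the first and -0.1 kcal/mol in the second. For my pair, a hydrogen shift beside a ring cleavage, as in 78 of 100 pairs of this kind, the reaction with a hydrogen among the atoms whose bonds form or break has the lower zero-point step. The modes above 2,500 cm-1 are the stretches of the bonds to hydrogen; in the second reaction the hydrogen whose bond breaks has no such stretch at the saddle point, and that stretch's zero-point energy comes off the barrier. Back at the four-membered ring that splits across two opposite bonds, among the 2,894 reactions from one molecule with no hydrogen among the atoms whose bonds form or break, whose changing bonds close a ring of four, the zero-point step has a median of -1.9 and its first and last tenth at -3.3 and -0.8 kcal/mol: the first reaction's, -4.2 kcal/mol, lies below the first. Then the chain whose hydroxyl hydrogen ends on the amide carbon: -5.3 kcal/mol is the second reaction's zero-point step; the 107 reactions from one molecule, where a hydrogen goes from oxygen to carbon, have a median of -4.3, with the first tenth at -5.5 and the last at -3.0 kcal/mol: it lies between the two tenths.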